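The forecaster saw two drawn molecules, the bonds that change, and the kind of energy that was asked for. It saw no optimised geometry and no energy. In the drawings, partner A is `[O-:6][N+:2]#[C:4]C(F)(F)F`, which bears N2, C4 and O6, and partner B is `CO[C:7]1=[CH:9]CCC1=O`, which bears C7 and C9. C4 carries the trifluoromethyl group. C7 carries the methoxy group and is joined to the carbonyl carbon of the five-membered ring, while C9 carries a hydrogen. C4-C7 forms and O6-C9 forms, so a second ring is fused onto the carbocycle.

How long would the two new bonds be at the saddle point? The forecaster reasoned that C7 has no hydrogen and is surrounded by the methoxy group and the ring. It expected the carbon-carbon contact to be the longer and less developed of the two. The forecaster thought that C9 is the more open and more nucleophilic carbon, so the contact to oxygen should be the shorter one.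

Where along the path would the saddle point lie? The forecaster judged the dipole to be very reactive and expected energy to be released. Both new bonds should then still be long against their final lengths, and the guess was an early saddle point.

How high would the climb be? The forecaster argued that the substitution at C7 and the loss of conjugation with the ketone would add to the cost. It reasoned that the trifluoromethyl group on one partner and the methoxy group on the other would take some of that cost away again.

Now the optimised saddle point, whose reacting atoms form a ring of five. For the carbon-carbon contact the calculation finds C4-C7 at 2.32 Å at the transition state, against C4-C7 at 1.53 Å at the product end of the path. On this distance, the blind forecast of 2.30 Å for C4-C7 at the transition state is 0.02 Å shorter than the calculated value and counts as a hit.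

The contact to oxygen comes next. The optimised structure has O6-C9 at 2.18 Å, and the path ends with O6-C9 at 1.45 Å at the product end of the path. The blind forecast of 2.05 Å for O6-C9 at the transition state is 0.13 Å shorter than the calculated value and counts as a hit.

How far have the bonds come? A word on the measures is needed here: charges are IAO charges and bond orders are Wiberg bond orders in the IAO basis, at B3LYP-D3(BJ)/def2-SVP. By these measures C4-C7 stands at 27% of its change in bond order at the transition state, and O6-C9 stands at 30% of its change in bond order. In the computed bond orders, the two forming bonds have made 28% of their change in bond order on average. As to the place of the saddle point on the path, the blind forecast that the transition state would be early holds: the saddle point is early.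

What does the climb cost? The convention comes ahead of the energies: energies are given in electronic energy at M06-2X/def2-TZVP//B3LYP-D3(BJ)/def2-SVP in the gas phase, unless something else is named, and a barrier is counted from the separated molecules. At the level of the geometry, the 24.2 kcal/mol of electronic energy to distort partner A, the 6.5 kcal/mol of electronic energy to distort partner B and the electronic interaction energy of -22.1 kcal/mol between them add up to the barrier of 8.6 kcal/mol in electronic energy above the separated molecules at B3LYP-D3(BJ)/def2-SVP in the gas phase. The single-point calculation on the same geometry yields a barrier of 19.3 kcal/mol in electronic energy above the separated molecules at M06-2X/def2-TZVP//B3LYP-D3(BJ)/def2-SVP in the gas phase. Set against this number, the blind forecast of 13.0 kcal/mol for the barrier in electronic energy above the separated molecules at M06-2X/def2-TZVP//B3LYP-D3(BJ)/def2-SVP in the gas phase lies 6.3 kcal/mol under the calculated value.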